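Look at the reactant `O=C([CH:6]=[O:4])[CH:2]([C:3](=O)O)[NH2:8]` with me and ask what sits where. C2 carries three things: the amine nitrogen N8 with its hydrogen H8, the carboxylic acid carbon C3, and a ketone carbon. On the other side of that ketone carbon stands the aldehyde, C6 with its oxygen O4. Now look at the product `[H]/[N:8]=[CH:2]/C(=O)[CH:6]([OH:4])[C:3](=O)O`. The acid group has moved: C2-C3 breaks and C3-C6 forms. The hydrogen has moved too: N8-H8 breaks and O4-H8 forms. As drawn, C2-N8 rises to a double bond, and C6-O4 drops to a single bond. You end with an imine at one end, an alcohol carbon bearing the acid group at the other, and the ketone still between them. At the transition state the reacting atoms form a ring of six atoms.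

What would you expect with only these drawings in hand? A forecaster who saw no numbers reasoned that the acid group must cross over the ketone carbon in a bridging arrangement with poor overlap. It reasoned that the hydrogen must meanwhile travel round the ring from nitrogen to oxygen. With four bonds changing, two of them between heavy atoms, the forecaster expected a barrier well beyond that of an ordinary tautomerization. For the hydrogen, the forecaster thought that O4 would become basic only as the acid group nears C6, so it expected N8-H8 to change before O4-H8. The forecaster judged the reaction to be roughly thermoneutral, so the transition state should be central. Finally, the forecaster pictured the migration and the hydrogen transfer as distinct motions, so the path should run in two stages: detachment and bridging, then hydrogen transfer and closure.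

Now we walk the path. Two conventions come with us: unless something else is named, an energy here is an electronic energy at B3LYP-D3(BJ)/def2-SVP in the gas phase, and a barrier is counted from the minimum at the reactant end of the path. Also, the charges are IAO charges and the bond orders are of Wiberg's kind, in the IAO basis.

Where do the atoms stand at the reactant end? Watch the acid carbon and the hydrogen on nitrogen: 1% into the stretch of the path in which the bonds change, the electronic energy at B3LYP-D3(BJ)/def2-SVP in the gas phase stands at 16.3 kcal/mol above the minimum at the reactant end of the path; C3-C6 is 2.77 Å long (bond order 0.01), O4-H8 is 2.04 Å long (0.03), C2-C3 is 1.71 Å long (0.79), N8-H8 is 1.02 Å long (0.88).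

Which bond moves first from there? As for the acid group's old bond and its new one, along the path C2-C3 changes before C3-C6. The hydrogen's old bond is the next to ask about: along the path N8-H8 lags behind C2-C3. And the closing carbon-carbon bond beside the hydrogen's departure? Here along the path C3-C6 and N8-H8 change together.

Where is the top? On the scale of the bond changes, the transition state lies at 61% of the stretch of the path in which the bonds change. How high is it? The calculation finds a 48.5 kcal/mol barrier in electronic energy above the minimum at the reactant end of the path at B3LYP-D3(BJ)/def2-SVP in the gas phase. On the same geometry, the second method yields a 55.5 kcal/mol barrier in electronic energy above the minimum at the reactant end of the path at ωB97M-V/def2-TZVP//B3LYP-D3(BJ)/def2-SVP in the gas phase.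

Next, look at the product end, and check again where the acid carbon and H8 have come to rest: 99% into the stretch of the path in which the bonds change, the electronic energy at B3LYP-D3(BJ)/def2-SVP in the gas phase stands at 9.6 kcal/mol above the minimum at the reactant end of the path; C3-C6 is 1.56 Å long (bond order 0.88), O4-H8 is 0.98 Å long (0.75), C2-C3 is 2.91 Å long (0.00), N8-H8 is 1.79 Å long (0.12).

That leaves the forecast to be settled. On the height: the blind forecast of 52.0 kcal/mol for the barrier in electronic energy above the minimum at the reactant end of the path at B3LYP-D3(BJ)/def2-SVP in the gas phase came out 3.5 kcal/mol too high. Now the hydrogen's two bonds. The blind forecast that N8-H8 would change before O4-H8 along the path does not hold: along the path N8-H8 and O4-H8 change together. For the place of the saddle point, the forecast that the transition state would be central holds: judged by how far the bond changes have come, the transition state is central. The forecast that the path would run in two stages does not hold: the path has a single stage.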